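The reaction as drawn is `CC(C)[C:7](=[O:6])[N-:2][N+:4]#[C:8]c1ccccc1>>CC(C)[c:7]1[o:6][c:8](-c2ccccc2)[n:4][n:2]1`. On the left, C7 carries an isopropyl group and a doubly bonded oxygen, O6, and its third neighbour is N2, which bears a formal negative charge. N2 is joined to N4, which bears a formal positive charge, and N4 is tied by a triple bond to C8. At the end of this chain, C8 carries a phenyl group. Read from the oxygen, the atoms O6, C7, N2, N4 and C8 form an open chain, so a bond between its two ends closes a ring. As drawn, from left to right, this step is a ring closure of an N-acyl nitrile imine to a 1,3,4-oxadiazole. The product `CC(C)[c:7]1[n:2][n:4][c:8](-c2ccccc2)[o:6]1` holds a five-membered ring with two adjacent nitrogens, one oxygen and two carbons, and the two formal charges of the reactant are gone. The isopropyl and phenyl groups stay on the two ring carbons. C8-O6 forms as the one new bond. In the same step, C7-O6 drops to a single bond, N2-C7 rises to a double bond, and the triple bond C8-N4 drops to a double bond.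

How high is the saddle point between these two ends? Does its height depend on the point from which it is counted, and on the level of theory? What follows is electronic energy at ωB97M-V/def2-TZVP on geometries from B3LYP-D3(BJ)/def2-SVP in the gas phase wherever nothing else is named, with each barrier counted from the reactant at its lowest located minimum. The climb to the saddle point comes out as a 5.4 kcal/mol barrier in electronic energy above the reactant at its lowest located minimum at ωB97M-V/def2-TZVP//B3LYP-D3(BJ)/def2-SVP in the gas phase.

Where else can the count start? The path has a minimum at its reactant end, and this point serves as a zero of its own. From there the calculation has a 4.9 kcal/mol barrier in electronic energy above the minimum at the reactant end of the path at ωB97M-V/def2-TZVP//B3LYP-D3(BJ)/def2-SVP in the gas phase.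

What happens when the geometries stay as they are and the energy is taken at other levels? The barrier in electronic energy above the reactant at its lowest located minimum in the gas phase, always with the saddle point and the minima on both sides as optimised at B3LYP-D3(BJ)/def2-SVP, comes to 6.8 kcal/mol at B3LYP-D3(BJ)/def2-SVP, 8.7 kcal/mol at M06-2X/def2-TZVP, 6.7 kcal/mol at PBE0-D3(BJ)/def2-TZVP, 7.3 kcal/mol at ωB97X-D/def2-SVP and 5.4 kcal/mol at ωB97M-V/def2-TZVP. Three comparisons start from the level of the geometries. Here, in electronic energy in the gas phase, the change from B3LYP-D3(BJ)/def2-SVP to M06-2X/def2-TZVP//B3LYP-D3(BJ)/def2-SVP raises the barrier, counted from the reactant at its lowest located minimum, by 1.9 kcal/mol. Beside that, in electronic energy in the gas phase, the change from B3LYP-D3(BJ)/def2-SVP to PBE0-D3(BJ)/def2-TZVP//B3LYP-D3(BJ)/def2-SVP moves the barrier, counted from the reactant at its lowest located minimum, by 0.1 kcal/mol, which counts as about the same. In the last comparison, in electronic energy in the gas phase, the change from B3LYP-D3(BJ)/def2-SVP to ωB97X-D/def2-SVP//B3LYP-D3(BJ)/def2-SVP moves the barrier, counted from the reactant at its lowest located minimum, by 0.5 kcal/mol, which counts as about the same.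

Where does the step lead once the ring has closed? The step has a -33.1 kcal/mol reaction energy in electronic energy between the minima at the two ends of the path at B3LYP-D3(BJ)/def2-SVP in the gas phase. The step has a -42.3 kcal/mol reaction energy in electronic energy between the minima at the two ends of the path at ωB97M-V/def2-TZVP//B3LYP-D3(BJ)/def2-SVP in the gas phase.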